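Which groups sit at the reacting atoms? On the left stands the nitrone `CC(=O)/[CH:5]=[N+:7](/C)[O-:2]`. Its C5 bears an acetyl group and one hydrogen and is double-bonded to N7; N7 bears a methyl group and O2, with a positive formal charge on N7 and a negative one on O2. Beside it stands the imine `COC[N:3]=[CH2:9]`. Its N3 bears a methoxymethyl group and is double-bonded to C9, a methylene end.

What stands on the right? One molecule, `COC[N:3]1[O:2][N:7](C)[C@@H:5](C(C)=O)[CH2:9]1`.

As drawn, from left to right, this step is a 1,3-dipolar cycloaddition of a nitrone to an imine.

This way round is one of two ways in which these two partners could add; calculation alone does not settle which way such partners take in an experiment.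

Which bonds are new on the product side? C5-C9 forms between the carbon of the nitrone and the methylene end of the imine. O2-N3 forms between the oxygen of the nitrone and the nitrogen of the imine.

Which bonds are gone as double bonds? C5-N7 drops to a single bond, and C9-N3 drops to a single bond. Both formal charges are gone as well: the product shows none on N7 or O2.

What does the product hold that neither partner has? Its ring has five atoms: N3, O2, N7, C5 and C9. C5 is drawn as a stereocentre, with one configuration given.

One set of geometries, optimised at B3LYP-D3(BJ)/def2-SVP, serves both levels; the comparison is of electronic energies in the gas phase; by reaction energy is meant the difference between the separate, relaxed molecules of the two sides.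

At B3LYP/def2-SVP this step's reaction energy is 9.8 kcal/mol; at B3LYP-D3(BJ)/def2-SVP it is 1.7 kcal/mol: the reaction energy shifts by -8.1 kcal/mol.

Within the class, over 73 counted steps, the shift has its median at -7.5 kcal/mol; -8.5 kcal/mol to -6.2 kcal/mol holds eight of ten; this step, not one of those counted, lies inside that span.

For a further step in this class, its reaction energy at B3LYP/def2-SVP less 7.5 kcal/mol stands for the one at B3LYP-D3(BJ)/def2-SVP, allowing 1.3 kcal/mol, as far as that span reaches from the median; what the margin covers is the shift's spread among the counted steps, not the error of either level.

On this step: 9.8 kcal/mol less 7.5 kcal/mol gives 2.3 kcal/mol, where B3LYP-D3(BJ)/def2-SVP gives 1.7 kcal/mol; the two values lie 0.6 kcal/mol apart, inside the margin. On the same geometries ωB97M-V/def2-TZVP gives this step a reaction energy of -2.7 kcal/mol. Whether the step is uphill or downhill therefore depends on the level.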